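The forecaster thought at once of an ene-type transfer passing through one ring of six reacting atoms. The structures are `C[C:4]([CH3:2])=[C:6]=O` and `[CH2:8]=[CH:5]C`, and the product is `[CH2:2]=[C:4](C)[C:6](=O)[CH2:8][CH2:5]C`. To fix the names, partner A is `C[C:4]([CH3:2])=[C:6]=O`, which bears C2, C4, C6 and H2, and partner B is `[CH2:8]=[CH:5]C`, which bears C5 and C8. As drawn, two bonds form and one breaks. C6-C8 forms between the two molecules. H2-C5 forms as the hydrogen arrives on the inner alkene carbon. C2-H2 breaks at the methyl group. Within the same molecule C2-C4 rises to a double bond and C4-C6 drops to a single bond. In the alkene C5-C8 drops to a single bond.

The forecaster reasoned that C6 would be the electrophilic carbon of its molecule, so that the bond to C8 should form readily. It reasoned that moving a hydrogen from a plain methyl group to a plain alkene carbon would be costly. The forecaster argued that the bond from C2 to H2 should be strong, and that C5 would get only moderate help from its methyl group. The forecaster concluded that the barrier should be that of an ordinary thermal ene reaction, and that the electrophilic carbon should take something off it. For the geometry the forecaster pictured a stretched new carbon-carbon contact at the saddle point. It thought the bond from C2 to H2 would be noticeably stretched but short of midway. The forecaster assumed that making and breaking would run synchronously, so the transition state was expected to be central.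

Now to the optimised saddle point, beginning with the geometry. The new link between the two molecules appears as C6-C8 at 1.99 Å at the transition state, on its way to C6-C8 at 1.52 Å at the product end of the path. On this distance, the blind forecast of 2.15 Å for C6-C8 at the transition state was 0.16 Å too long. The bond that gives up the hydrogen starts with C2-H2 at 1.10 Å at the reactant end of the path and the calculation finds C2-H2 at 1.26 Å at the transition state. The forecast of 1.36 Å for C2-H2 was 0.10 Å too long, which counts as a hit. The hydrogen's new contact shows up as H2-C5 at 1.51 Å.

The next question is how high the saddle point lies. For the energies, the level is ωB97M-V/def2-TZVP//B3LYP-D3(BJ)/def2-SVP in the gas phase and the energies are given in electronic energy, unless something else is named; a barrier is counted from the complex of the two partners. The reaction itself comes with a reaction energy of -27.7 kcal/mol in electronic energy between the minima at the two ends of the path at ωB97M-V/def2-TZVP//B3LYP-D3(BJ)/def2-SVP in the gas phase. Part of the cost can be seen in the bending of each molecule: the electronic distortion energy of partner B at B3LYP-D3(BJ)/def2-SVP in the gas phase, 15.0 kcal/mol, is smaller than that of partner A, 33.7 kcal/mol. The climb comes out as a 41.5 kcal/mol barrier in electronic energy above the complex of the two partners at ωB97M-V/def2-TZVP//B3LYP-D3(BJ)/def2-SVP in the gas phase. As for that height, the blind forecast of 32.0 kcal/mol for the barrier in electronic energy above the complex of the two partners at ωB97M-V/def2-TZVP//B3LYP-D3(BJ)/def2-SVP in the gas phase was 9.5 kcal/mol too low.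

What remains is how far the bonds have come at the saddle point. In what follows, by bond order is meant the Wiberg bond order in the IAO basis, by charge the IAO charge, at B3LYP-D3(BJ)/def2-SVP. Bond by bond, C6-C8 has covered 49% of the way to its product bond order at the transition state, and C2-H2 has covered 37% of the way to its product bond order. For the hydrogen's new bond, H2-C5 has covered 35% of the way to its product bond order. Across all of them, the three forming and breaking bonds have made 41% of their change in bond order on average, and the computed structure has a synchronicity of 0.89 at the transition state. Concerning the place of the saddle point along the path, the blind forecast that the transition state would be central holds: the transition state is central.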